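What sits at the reacting atoms, read from `C[C:4]#[N+:7][S-:6].CC[C:5](C1CC1)=[O:3]>>CC[C@@:5]1(C2CC2)[S:6][N:7]=[C:4](C)[O:3]1`: a methyl group on C4, and an ethyl group and a cyclopropyl group on C5.

The step drawn here, read from left to right, is a 1,3-dipolar cycloaddition of a nitrile sulfide to a carbonyl group.

In the nitrile sulfide, three atoms make a chain, C4, N7, S6, with C4-N7 drawn as a triple bond, a formal plus on N7 and a formal minus on the terminal S6. The other partner is a ketone: C5 is the carbonyl carbon, double-bonded to O3. Keep the pairing straight: two bonds form, C4-O3 joining the oxygen to the methyl-bearing carbon, and S6-C5 joining the sulfur to the carbonyl carbon. O3-C5 drops to a single bond. C4-N7 is drawn double in the product. The new ring has five members, in the order C5, S6, N7, C4, O3. The product drawing carries no formal charges. C5 now bears four different groups, O3, S6, ethyl and cyclopropyl, and the product is drawn with one configuration at that centre.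

A solvent model enters by single points alone, on the geometries optimised in the gas phase; all barriers rest on electronic energies from B3LYP-D3(BJ)/def2-SVP; barriers are heights above the separated molecules. This step has a barrier of 5.2 kcal/mol in the gas phase and one of 10.7 kcal/mol in a conductor-like polarizable continuum model of acetonitrile: the change of medium shifts the barrier by +5.5 kcal/mol. Looking at all 49 counted steps of this class, this change of medium moves the barrier by +3.8 kcal/mol in the median; +2.1 kcal/mol to +5.4 kcal/mol covers eight of ten steps; this step is one of the counted; it lies above that span. As for a further step of this class, to get the barrier in the conductor-like model of acetonitrile, add 3.8 kcal/mol to the one in the gas phase; the margin that goes with the estimate is 1.7 kcal/mol, the span's greatest distance from the median; no error of a continuum model is in that margin, only the spread of the shift. With this step's own numbers the rule reads 5.2 kcal/mol plus 3.8 kcal/mol, or 9.0 kcal/mol, and the calculation in the conductor-like model of acetonitrile has 10.7 kcal/mol; the two lie 1.7 kcal/mol apart, inside the margin; had nothing been added, 5.5 kcal/mol would lie between the two; the margin goes by the span's longer side, so a step past the end that lies nearer the median may still be inside it.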